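I start with the drawing and nothing else. `C[C:2]1=[CH:7][C:5](=O)[C@:3]1(C)c1ccoc1>>C/[C:2]([CH:7]=[C:5]=O)=[C:3](\C)c1ccoc1`

On the left stands a four-membered ring of carbons: C2, C7, C5 and C3. C5 bears the carbonyl oxygen. C7 carries one hydrogen and is double-bonded to C2, and C2 bears a methyl group. C3 holds a methyl group and a furan ring, attached through one of the furan carbons. C3 is thus bonded to four carbons.

On the right, the four-membered ring is gone. C5-C3 breaks. C5-C7 rises to a double bond, so C5 ends up in a chain of two double bonds, one to C7 and one to oxygen. C2-C3 rises to a double bond. C7-C2 drops to a single bond. The furan ring and both methyl groups stay as they were.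

As drawn, from left to right, this step is an electrocyclic ring opening of a cyclobutenone to a vinylketene.

I settle the ground now. The saddle point and the minima on both sides were optimised at B3LYP-D3(BJ)/def2-SVP. Every other level I take up is a single point on those structures.

I have three questions. How high is the saddle point above the reactant? Where does the product stand against the reactant? How far does each number differ from level to level?

Barriers are counted from the minimum at the reactant end of the path; unless something else is named they are given in electronic energy, in the gas phase, at B3LYP-D3(BJ)/def2-SVP.

I begin with the level of the optimisation. The calculation gives a barrier in electronic energy above the minimum at the reactant end of the path at B3LYP-D3(BJ)/def2-SVP in the gas phase that comes to 27.3 kcal/mol. The step as drawn carries a -1.0 kcal/mol reaction energy in electronic energy between the minima at the two ends of the path at B3LYP-D3(BJ)/def2-SVP in the gas phase.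

Next, I keep the functional and change the basis set. What comes out for the barrier now? This single point yields a barrier in electronic energy above the minimum at the reactant end of the path at B3LYP-D3(BJ)/6-31G(d)//B3LYP-D3(BJ)/def2-SVP in the gas phase that comes to 27.5 kcal/mol. Beside it stands a -0.1 kcal/mol reaction energy in electronic energy between the minima at the two ends of the path at B3LYP-D3(BJ)/6-31G(d)//B3LYP-D3(BJ)/def2-SVP in the gas phase. I write down the shift as well. Set against B3LYP-D3(BJ)/def2-SVP, B3LYP-D3(BJ)/6-31G(d)//B3LYP-D3(BJ)/def2-SVP moves the barrier, counted from the minimum at the reactant end of the path, by 0.3 kcal/mol, which counts as about the same, both in electronic energy in the gas phase.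

Now I change functional and basis set at once. What does this last level give? For the saddle point I have a barrier in electronic energy above the minimum at the reactant end of the path at M06-2X/def2-TZVP//B3LYP-D3(BJ)/def2-SVP in the gas phase that comes to 30.4 kcal/mol. For the two ends I have a -0.7 kcal/mol reaction energy in electronic energy between the minima at the two ends of the path at M06-2X/def2-TZVP//B3LYP-D3(BJ)/def2-SVP in the gas phase. One entry remains, the shift. Set against B3LYP-D3(BJ)/def2-SVP, M06-2X/def2-TZVP//B3LYP-D3(BJ)/def2-SVP raises the barrier, counted from the minimum at the reactant end of the path, by 3.1 kcal/mol, both in electronic energy in the gas phase.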